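The bonds to be made and broken stand in `C[C@H]1O[C@H:7]1[C:6]#[N:4]>>C[C@H]1O[C@H:7]1[N+:4]#[C-:6]`: C7-N4 forms and C7-C6 breaks. What changes in this step is this: a carbon-nitrogen bond forms and a carbon-carbon bond breaks; the class of this step holds steps that start from one molecule, taken from two public data sets and computed anew, that share one pattern of such changes with it. For the class it counts which bonds change and which of them share an atom, nothing else in the molecule; no member has more than 10 non-hydrogen atoms.

What is the reactant? It is an oxirane, a three-membered ring of one oxygen and two carbons, with a methyl group on one ring carbon and a cyano group on the other.

What sits at the reacting atoms? C7 is a ring carbon: it is bonded to the ring oxygen, to the ring carbon that bears the methyl group, to one hydrogen and to C6. C6 is the carbon of the cyano group, bonded to C7 and joined by a triple bond to N4. N4 is the end of the chain, bonded to C6 alone, and neither atom carries a formal charge.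

What is new in the product? The cyano group has become an isocyano group: C7 bears N4 where it bore C6. N4 now has two neighbours, C7 and C6, and a formal positive charge. C6 is now the terminal atom, bonded to N4 alone, with a formal negative charge.

Gas phase, electronic energies, barriers from the minimum at the reactant end of the path; the geometries come from B3LYP-D3(BJ)/def2-SVP.

Between M06-2X/def2-TZVP and ωB97M-V/def2-TZVP this step's barrier moves by -0.8 kcal/mol: from 56.6 kcal/mol to 55.8 kcal/mol. Among the 297 steps of its class computed alike the median move is -0.6 kcal/mol; between -1.4 kcal/mol and +2.3 kcal/mol lie eight of ten: this step lies inside that span. The class's median move, -0.6 kcal/mol, is smaller than the allowance, so it is the allowance that counts; the barrier at ωB97M-V/def2-TZVP of a next step computed alike is estimated by its barrier at M06-2X/def2-TZVP with the class's median added, give or take 2.9 kcal/mol: of the steps counted, eight of ten or more bear that out. Taken as it is, this step's barrier at M06-2X/def2-TZVP misses the one at ωB97M-V/def2-TZVP by 0.8 kcal/mol; once the median is added the distance is 0.2 kcal/mol (the sum: 56.0 kcal/mol): within the allowance. This step is itself among the 297 steps counted.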